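We begin with the reaction as drawn: `c1cc([C:1]2=[CH:9][CH:8]=[CH:11][CH2:13][CH2:3]2)ccn1.[CH:7]#[CH:5]>>c1cc(-[c:1]2[cH:3][cH:13][cH:11][cH:8][cH:9]2)ccn1.[CH2:7]=[CH2:5]`. The molecule on the left is a six-membered ring with a pyridine ring on it. That pyridine ring stands on C1, and C1 is double-bonded to C9. Right beside C1 sits C3, which carries H3. C3 is bonded to C13, which carries H13, and C13 has C11 as its other ring neighbour. The partner is the alkyne, with C7 and C5 each carrying one hydrogen. H13-C7 and H3-C5 form, while H13-C13 and C3-H3 break. C13-C3 gains double-bond character, C5-C7 drops from a triple to a double bond, and the ring leaves as a benzene ring.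

The step drawn here, read from left to right, is a transfer of two hydrogens from a cyclohexadiene to an alkyne, drawn as one step.

How high is the barrier of this one saddle point? And how far does that number move when we change the kind of energy or the level?

For the whole discussion, unless the sentence names something else, read every energy as electronic energy at ωB97M-V/def2-TZVP on geometries from B3LYP-D3(BJ)/def2-SVP in the gas phase and every barrier as measured from the separated molecules. Our starting entry is a barrier of 32.9 kcal/mol at ωB97M-V/def2-TZVP//B3LYP-D3(BJ)/def2-SVP in the gas phase, in electronic energy, above the separated molecules. Next on the board stands a barrier of 30.3 kcal/mol at ωB97M-V/def2-TZVP//B3LYP-D3(BJ)/def2-SVP in the gas phase, in electronic energy with zero-point energy, above the separated molecules. The third entry is a barrier of 29.4 kcal/mol at ωB97M-V/def2-TZVP//B3LYP-D3(BJ)/def2-SVP in the gas phase, in enthalpy, above the separated molecules. Beneath it we write a barrier of 40.2 kcal/mol at ωB97M-V/def2-TZVP//B3LYP-D3(BJ)/def2-SVP in the gas phase, in free energy (harmonic, 1 atm), above the separated molecules. Turning to the low modes, the calculation has a barrier of 40.6 kcal/mol at ωB97M-V/def2-TZVP//B3LYP-D3(BJ)/def2-SVP in the gas phase, in free energy (low modes after Grimme, 1 atm), above the separated molecules.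

A standard state fixes the concentration at which each species is counted in a free energy. With that change, the harmonic entry becomes a barrier of 38.3 kcal/mol at ωB97M-V/def2-TZVP//B3LYP-D3(BJ)/def2-SVP in the gas phase, in free energy (harmonic, 1 M), above the separated molecules. Its partner on the board is a barrier of 38.7 kcal/mol at ωB97M-V/def2-TZVP//B3LYP-D3(BJ)/def2-SVP in the gas phase, in free energy (low modes after Grimme, 1 M), above the separated molecules.

Now we hold the structures still and change the level. Keeping the structures of the saddle point and of the minima on both sides as B3LYP-D3(BJ)/def2-SVP gave them, the barrier in electronic energy above the separated molecules in the gas phase is 22.1 kcal/mol at B3LYP-D3(BJ)/def2-SVP, 24.0 kcal/mol at B3LYP-D3(BJ)/6-31G(d), 25.8 kcal/mol at B3LYP-D3(BJ)/def2-TZVP, 27.2 kcal/mol at ωB97X-D/def2-SVP and 32.9 kcal/mol at ωB97M-V/def2-TZVP. We write each shift beside its entry. Set against B3LYP-D3(BJ)/def2-SVP, B3LYP-D3(BJ)/6-31G(d)//B3LYP-D3(BJ)/def2-SVP raises the barrier, counted from the separated molecules, by 1.9 kcal/mol; both barriers are in electronic energy in the gas phase. Then, set against B3LYP-D3(BJ)/def2-SVP, B3LYP-D3(BJ)/def2-TZVP//B3LYP-D3(BJ)/def2-SVP raises the barrier, counted from the separated molecules, by 3.7 kcal/mol; both barriers are in electronic energy in the gas phase. And finally, set against B3LYP-D3(BJ)/def2-SVP, ωB97X-D/def2-SVP//B3LYP-D3(BJ)/def2-SVP raises the barrier, counted from the separated molecules, by 5.1 kcal/mol; both barriers are in electronic energy in the gas phase.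

Where does the step lead? The path ends with a reaction energy of -50.1 kcal/mol at ωB97M-V/def2-TZVP//B3LYP-D3(BJ)/def2-SVP in the gas phase, in electronic energy, between the minima at the two ends of the path. The same minima carry a reaction energy of -54.2 kcal/mol at B3LYP-D3(BJ)/def2-SVP in the gas phase, in electronic energy, between the minima at the two ends of the path.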